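Before any number is quoted for this step, what do the drawn structures themselves say? In `C[O-:1].C[CH:4](C)[Br:6]>>C[O:1][CH:4](C)C.[Br-:6]` the oxygen O1 of `C[O-:1]` carries a formal negative charge and a single methyl group. The carbon C4 of `C[CH:4](C)[Br:6]` bears two methyl groups, one hydrogen and the bromine Br6. The bond O1-C4 forms and the bond C4-Br6 breaks, and the negative charge ends on Br6 as `[Br-]`, beside the ether `COC(C)C`.

How high is the saddle point between these two sides? That question is incomplete until its terms are fixed. Here the level is ωB97M-V/def2-TZVP//B3LYP-D3(BJ)/ma-def2-SVP (with p functions on hydrogen) in a conductor-like polarizable continuum model of acetonitrile and the energies are given in electronic energy, unless something else is named; a barrier is counted from the separated molecules; the geometries were optimised in that medium too. On those terms the saddle point stands at a barrier of 5.5 kcal/mol in electronic energy above the separated molecules at ωB97M-V/def2-TZVP//B3LYP-D3(BJ)/ma-def2-SVP (with p functions on hydrogen) in a conductor-like polarizable continuum model of acetonitrile.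

What does the vibrational ground state do to this figure? The answer from the frequencies is that going from electronic energy to electronic energy with zero-point energy at B3LYP-D3(BJ)/ma-def2-SVP (with p functions on hydrogen) in a conductor-like polarizable continuum model of acetonitrile moves the barrier, counted from the separated molecules, by 0.1 kcal/mol, which counts as about the same. The enthalpy of activation is the difference in enthalpy between the saddle point and the starting molecules, thermal energy included. For this step, going from electronic energy to enthalpy at B3LYP-D3(BJ)/ma-def2-SVP (with p functions on hydrogen) in a conductor-like polarizable continuum model of acetonitrile moves the barrier, counted from the separated molecules, by 0.3 kcal/mol, which counts as about the same. And what of the free energy? In the harmonic treatment, going from electronic energy to free energy (harmonic, 1 atm) at B3LYP-D3(BJ)/ma-def2-SVP (with p functions on hydrogen) in a conductor-like polarizable continuum model of acetonitrile raises the barrier, counted from the separated molecules, by 9.0 kcal/mol. How are the softest vibrations handled? With the other treatment of them the calculation arrives at a barrier of 15.2 kcal/mol in free energy (low modes after Grimme, 1 atm) above the separated molecules at ωB97M-V/def2-TZVP//B3LYP-D3(BJ)/ma-def2-SVP (with p functions on hydrogen) in a conductor-like polarizable continuum model of acetonitrile. Which standard state is meant? At the other one, and with the harmonic treatment again, the same saddle point shows a barrier of 12.7 kcal/mol in free energy (harmonic, 1 M) above the separated molecules at ωB97M-V/def2-TZVP//B3LYP-D3(BJ)/ma-def2-SVP (with p functions on hydrogen) in a conductor-like polarizable continuum model of acetonitrile.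

Next, what does the choice of functional and basis set do, with every atom left where it is? Computed side by side, keeping the structures of the saddle point and of the minima on both sides as B3LYP-D3(BJ)/ma-def2-SVP (with p functions on hydrogen) gave them, the barrier in electronic energy above the separated molecules in a conductor-like polarizable continuum model of acetonitrile is 5.2 kcal/mol at B3LYP-D3(BJ)/ma-def2-SVP (with p functions on hydrogen), 2.6 kcal/mol at B3LYP-D3(BJ)/def2-TZVP, 5.6 kcal/mol at M06-2X/def2-TZVP, 7.0 kcal/mol at ωB97X-D/def2-TZVP and 5.5 kcal/mol at ωB97M-V/def2-TZVP.

The remaining question concerns the surroundings of a charged reactant and a charged product. For the medium of the geometries, going from the gas phase to a conductor-like polarizable continuum model of acetonitrile at B3LYP-D3(BJ)/ma-def2-SVP (with p functions on hydrogen), both on the geometries optimised in a conductor-like polarizable continuum model of acetonitrile, in electronic energy, raises the barrier, counted from the separated molecules, by 23.8 kcal/mol. For a second medium, going from the gas phase to a conductor-like polarizable continuum model of dichloromethane at B3LYP-D3(BJ)/ma-def2-SVP (with p functions on hydrogen), both on the geometries optimised in a conductor-like polarizable continuum model of acetonitrile, in electronic energy, raises the barrier, counted from the separated molecules, by 21.7 kcal/mol. For the third, going from the gas phase to a conductor-like polarizable continuum model of water at B3LYP-D3(BJ)/ma-def2-SVP (with p functions on hydrogen), both on the geometries optimised in a conductor-like polarizable continuum model of acetonitrile, in electronic energy, raises the barrier, counted from the separated molecules, by 24.2 kcal/mol.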